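The bonds to be made and broken can be read off the labels of the reaction as drawn: `COC(=O)Oc1cccc([C:5]#[N+:2][S-:8])c1.[CH:9]#[CH:6]>>COC(=O)Oc1cccc(-[c:5]2[n:2][s:8][cH:6][cH:9]2)c1`. As drawn, from left to right, this step is a 1,3-dipolar cycloaddition of a nitrile sulfide to an alkyne. Two bonds have to be made, C5-C9 and S8-C6, and no bond is broken outright. The nitrile sulfide `COC(=O)Oc1cccc([C:5]#[N+:2][S-:8])c1` is built on a benzene ring with two substituents in a meta relation, one ring carbon standing between them. One substituent is the reacting chain: C5 is attached to the benzene ring and joined by a triple bond to N2, and N2 is bonded to the terminal atom S8. N2 carries a formal positive charge and S8 a formal negative charge. C5 bears no hydrogen, and S8 bears nothing beyond N2. The other substituent is a methyl carbonate group, bound to the benzene ring through oxygen; its bonds are drawn the same on both sides of the reaction. The alkyne `[CH:9]#[CH:6]` is ethyne: C9 and C6 are joined by a triple bond, and each bears one hydrogen and no other substituent. The reaction joins the carbon end of the nitrile sulfide to C9 and its sulfur end to C6. C5-N2 and C9-C6, both drawn triple on the left, are drawn as ring bonds on the right. The product `COC(=O)Oc1cccc(-[c:5]2[cH:9][cH:6][s:8][n:2]2)c1` contains a new five-membered ring, an isothiazole, made up of C5, N2, S8, C6 and C9, and it carries no formal charges. In it, C5 bears the substituted benzene ring, S8 links N2 to C6, and C6 and C9 each bear their hydrogen. On geometries from B3LYP-D3(BJ)/def2-SVP throughout: electronic energies in the gas phase, with barriers from the separated molecules. -6.1 kcal/mol: by so much this step's barrier moves from B3LYP/def2-SVP, 11.4 kcal/mol, to B3LYP-D3(BJ)/def2-SVP, 5.3 kcal/mol. The 298 steps of its class computed alike show -8.1 kcal/mol in the median for that change, eight of ten between -10.0 kcal/mol and -6.1 kcal/mol: this step lies at the upper edge of that span. What to allow for on a next step of this class computed alike: 2.0 kcal/mol around the barrier at B3LYP/def2-SVP with the class's median added, as in eight of ten or more of these steps. For this step the sum is 3.3 kcal/mol and the barrier at B3LYP-D3(BJ)/def2-SVP 5.3 kcal/mol: 2.0 kcal/mol apart, within the allowance.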